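`O[C:4](CO[CH:5](O)[OH:9])=[O:8]`

Question: what does exchanging the hydroxy group on C5 for a methyl group do to the barrier and to the transition state of this internal hydrogen transfer?

The two reactants are `[O:8]=[C:4](O)CO[CH:5](O)[OH:9]` and `C[CH:5]([OH:9])OC[C:4](=[O:8])O`. In each, C5 bears H5, the hydroxyl oxygen O9 with its hydrogen H9, the ether oxygen that links it through a methylene group to the carboxyl carbon C4, and one further group. That further group is the thing varied, a hydroxy group in one member and a methyl group in the other. It sits directly on a reacting atom, the carbon that gives up H5. Written out for the hydroxy member, the step is `O[C:4](CO[CH:5](O)[OH:9])=[O:8]>>O[CH:4](CO[C:5](O)=[O:9])[OH:8]`. Four bonds change as drawn: C4-H5 forms, O8-H9 forms, C5-H5 breaks and O9-H9 breaks. The six reacting atoms make up a ring at the saddle point. The side around C4 and O8 is drawn alike in both members.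

The forecaster reasoned that C5 becomes short of electrons as H5 leaves it with its bonding pair. It argued that the lone pairs of a spectator hydroxy group should feed this developing vacancy strongly, whereas a methyl group should offer only a weak substitute. The forecaster thought that the transition state already carries much of this cationic character, and that a greater release of energy in the hydroxy member should pull the same direction. The hydroxy member was therefore expected to have the lower barrier.

On the energies, unless something else is named, an energy here is an electronic energy at B3LYP-D3/TZVP in the gas phase, and a barrier is counted from the reactant as the data set optimised it on its own. The energies are the RGD1 data set's own, at B3LYP-D3/TZVP; the set assigned each saddle point to its reaction with a trained classifier and reports no path followed from any of them at a DFT level; bond orders and charges are ours, at B3LYP-D3(BJ)/def2-SVP on the data set's geometries. For the two barriers, the calculation gives that the barrier in electronic energy at B3LYP-D3/TZVP in the gas phase (above the reactant as the data set optimised it on its own) of the hydroxy member and that of the methyl member lie 0.1 kcal/mol apart, which counts as about the same. On the two barriers side by side: the blind forecast that the hydroxy member would have the lower barrier does not hold: the barrier in electronic energy at B3LYP-D3/TZVP in the gas phase (above the reactant as the data set optimised it on its own) for the methyl member, 50.2 kcal/mol, and that for the hydroxy member, 50.1 kcal/mol, are about the same.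

Next comes each saddle point; charges are IAO charges and bond orders are Wiberg bond orders in the IAO basis, at B3LYP-D3(BJ)/def2-SVP on the data set's geometries. The varied group stands on C5, and its charge is the natural thing to ask about: the charge on C5 at the transition state of the hydroxy member, 0.59 e, is more positive than that at the transition state of the methyl member, 0.44 e. At the accepting oxygen, the charge on O8 at the transition state of the hydroxy member, -0.54 e, is more negative than that at the transition state of the methyl member, -0.51 e. For the proton H9 and its two oxygen partners, the share of its change in bond order that O9-H9 has made at the transition state of the hydroxy member, 40%, is smaller than that at the transition state of the methyl member, 51%, and the share of its change in bond order that O8-H9 has made at the transition state of the methyl member, 52%, is larger than that at the transition state of the hydroxy member, 40%. Within the hydroxy member, O8-H9 and O9-H9 are about equally far along at the transition state of the hydroxy member. Within the methyl member, C4-H5, O8-H9, C5-H5 and O9-H9 are about equally far along at the transition state of the methyl member. For the remaining quantities, the two members are about the same in the share of its change in bond order that C4-H5 has made, the share of its change in bond order that C5-H5 has made, the charge on H5, the charge on O9, the charge on H9 and the charge on C4, all at the transition state. On the position of the saddle point, the transition state is central in both members. For the products, `O=C(O)OCC(O)O` and `CC(=O)OCC(O)O`, the calculation gives that the reaction energy in electronic energy at B3LYP-D3/TZVP in the gas phase (between the molecules of the two sides, each as the data set optimised it on its own) for the hydroxy member, -4.3 kcal/mol, is lower than that for the methyl member, -1.8 kcal/mol.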